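Let us begin with what the forecaster could see: the two structures, the bonds that change, the level and the medium. It could see no number from the calculation, neither a length nor an energy. We write the reaction up as it stood in front of it: `F/[CH:8]=[CH:5]/[CH:4]=[CH2:2].O=C1C[C:6](=[CH2:1])C(=O)O1>>O=C1C[C@@:6]2(C(=O)O1)[CH2:2][CH:4]=[CH:5][C@@H:8](F)[CH2:1]2`.

The step drawn here, read from left to right, is a Diels-Alder reaction. Partner A is `[CH2:2]=[CH:4]/[CH:5]=[CH:8]/F`, which bears C2, C4, C5 and C8, and partner B is `[CH2:1]=[C:6]1CC(=O)OC1=O`, which bears C1 and C6.

Read the drawing with us. Partner A is an open chain of four carbons, with fluorine on C8 and a methylene end at C2. Partner B is a five-membered ring with two carbonyl groups and a ring oxygen, and its ring carbon C6 carries the exocyclic methylene C1. Two new bonds appear: C2-C6 forms and C8-C1 forms, and a six-membered ring closes in the product. C4-C5 rises to a double bond, while C2-C4, C5-C8 and C6-C1 each drop to a single bond.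

The forecaster reasoned that C1, a terminal methylene, would be easy to approach. It expected C6 to resist approach, since that carbon would become a quaternary center. The forecaster thought that the fluorine on C8 would depress nucleophilicity there, and it judged that the quaternary center would count for more. The forecaster concluded that C8-C1 would be the shorter bond at the transition state and that C2-C6 would be the longer one. The forecaster pictured one bond moderately formed and the other still long, and it judged that the transition state would be central. The forecaster reasoned that holding two molecules together would carry a large entropic cost. The forecaster judged the dienophile to be only modestly activated and the fluorine to be no strong activator, and it inferred a barrier height from these points.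

We turn to the calculation, whose path is the exo one, with the reacting atoms in a ring of six atoms. Take the bond at the ring carbon C6. The optimised structure has a C2-C6 distance of 2.45 Å at the transition state. The forecast of 2.38 Å for C2-C6 came out 0.07 Å too short, which counts as a hit. At the other end, the calculation locates a C8-C1 distance of 2.09 Å. For that distance, the forecast of 2.14 Å for C8-C1 came out 0.05 Å too long, which counts as a hit. For scale, the product carries a C2-C6 distance of 1.56 Å at the product end of the path and a C8-C1 distance of 1.54 Å.

Lengths are one measure of how far the bonds have come, and bond orders are another. The bond orders are of Wiberg's kind, in the IAO basis and the charges are IAO charges, at B3LYP-D3(BJ)/def2-SVP. The two new bonds stand at a C2-C6 bond order of 0.26 at the transition state and a C8-C1 bond order of 0.42. The chain of partner A shows a C2-C4 bond order of 1.56, a C4-C5 bond order of 1.37 and a C5-C8 bond order of 1.41. In partner B the old double bond carries a C6-C1 bond order of 1.44. C2-C6 has made 27% of its change in bond order, and C8-C1 has made 42% of its change in bond order. The two forming bonds have made 35% of their change in bond order on average. On where the saddle point sits along the path, the blind forecast that the transition state would be central does not hold: this is an early transition state. Along the path the bonds change in one stage.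

Between the partners, partner A has given up 0.12 e of charge at the transition state, and partner B has taken up 0.12 e of charge at the transition state. On the frontier orbitals, the gap from the HOMO of partner B to the LUMO of partner A at B3LYP-D3(BJ)/def2-SVP, 7.1 eV, is larger than the gap from the HOMO of partner A to the LUMO of partner B at B3LYP-D3(BJ)/def2-SVP, 4.2 eV.

Energies come last, and we fix the convention: barriers are counted from the separated molecules; unless something else is named they are given in free energy (harmonic, 1 M), in the gas phase, at ωB97M-V/def2-TZVP//B3LYP-D3(BJ)/def2-SVP. For the whole step the calculation arrives at a -31.9 kcal/mol reaction energy in free energy (harmonic, 1 M) between the separate, relaxed molecules of the two sides at ωB97M-V/def2-TZVP//B3LYP-D3(BJ)/def2-SVP in the gas phase. What does a continuum medium do to the climb? Going from the gas phase to the SMD (solvation model based on density) continuum model of acetonitrile at B3LYP-D3(BJ)/def2-SVP, in electronic energy, moves the barrier, counted from the separated molecules, by 0.5 kcal/mol, which counts as about the same. And how high is the climb across the methods? The barrier in free energy (harmonic, 1 M) above the separated molecules in the gas phase, always with the saddle point and the minima on both sides as optimised at B3LYP-D3(BJ)/def2-SVP, comes to 23.4 kcal/mol at B3LYP-D3(BJ)/def2-SVP, 32.9 kcal/mol at B3LYP/6-31G(d), 27.1 kcal/mol at M06-2X/6-311+G(d,p), 31.1 kcal/mol at ωB97X-D/def2-TZVP and 30.1 kcal/mol at ωB97M-V/def2-TZVP. The blind forecast of 27.5 kcal/mol for the barrier in free energy (harmonic, 1 M) above the separated molecules at ωB97M-V/def2-TZVP//B3LYP-D3(BJ)/def2-SVP in the gas phase came out 2.6 kcal/mol too low.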